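Student: How high is the barrier when methanol adds across this small dipole, and what does the transition state look like?

Tutor: Let me begin where a forecaster began who saw only the drawn structures. The forecaster thought at once of a dipole inserting itself across a carbon-hydrogen bond of the alcohol. It reasoned that the hydrogen would travel as something like a hydride toward the carbon next to the positively charged nitrogen. The forecaster argued that the hydroxyl group should make the neighbouring carbon-hydrogen bond ready to give up that hydrogen, and that the iminium end should be a willing taker of it. It reasoned further that the carbon left short of electrons would be what the negatively charged carbon of the dipole should want to attack, so that the two events should help each other. From a reactive charged dipole and an oxygen-flanked carbon-hydrogen bond the forecaster expected a barrier under that of an ordinary ene reaction of a neutral alkene. The forecaster judged that the motion of the hydrogen would be the main one. It expected the hydrogen to sit about midway between its two carbons, a shade closer to the carbon it leaves, and it guessed a central transition state.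

Now the structures themselves, with their names. In what comes next, partner A is `C=[C-:6][NH+:5]=[CH2:4]`, which bears C4, N5 and C6, and partner B is `[CH3:7]O`, which bears H7 and C7. The whole change is `O[CH3:7].C=[C-:6][NH+:5]=[CH2:4]>>C=[C:6]([NH:5][CH3:4])[CH2:7]O`. As drawn, C7-H7 breaks, C4-H7 forms and C7-C6 forms, and the product `C=C(CO)NC` carries no formal charges.

Take the geometry of the saddle point, beginning with the bond that methanol gives up. The optimised reactant has C7-H7 measuring 1.11 Å at the reactant end of the path, and the saddle point shows C7-H7 measuring 1.43 Å at the transition state. On this stretched bond, the forecast of 1.30 Å for C7-H7 is 0.13 Å shorter than the calculated value and counts as a hit. The hydrogen's new bond comes next: the calculation finds C4-H7 measuring 1.34 Å. The forecast of 1.40 Å for C4-H7 is 0.06 Å longer than the calculated value and counts as a hit. Even so, the guess that the hydrogen would sit a shade closer to the carbon it leaves does not hold: it sits closer to C4. The carbon-carbon contact completes the geometry, with C7-C6 measuring 2.54 Å against C7-C6 measuring 1.51 Å at the product end of the path. The motion across the saddle point belongs to a single imaginary frequency of 1342i cm-1. Within that mode, C7-H7 makes up 54% of the stretching of the three forming and breaking bonds in the imaginary mode, C4-H7 makes up 46% of the stretching of the three forming and breaking bonds in the imaginary mode and C7-C6 makes up 0% of the stretching of the three forming and breaking bonds in the imaginary mode.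

How far have the bonds come? A convention is needed here: charges are IAO charges and bond orders are Wiberg bond orders in the IAO basis, at B3LYP-D3(BJ)/def2-SVP. By that measure C7-H7 stands at 53% of its change in bond order at the transition state, and C4-H7 stands at 53% of its change in bond order. For the third bond, C7-C6 stands at 31% of its change in bond order. Over the set, on average the three forming and breaking bonds stand at 45% of their change in bond order. As to the place of the saddle point along the way, the blind forecast that the transition state would be central holds: this is a central transition state.

That leaves your question about the height. For everything in energy, energies are given in electronic energy at ωB97M-V/def2-TZVP//B3LYP-D3(BJ)/def2-SVP in the gas phase, unless something else is named, and a barrier is counted from the separated molecules. It helps to see what each molecule pays to reach its shape at the saddle point. The dipole needs 23.3 kcal/mol of electronic energy to distort partner A into its transition-state shape at B3LYP-D3(BJ)/def2-SVP in the gas phase. Methanol needs 26.8 kcal/mol of electronic energy to distort partner B into its transition-state shape at B3LYP-D3(BJ)/def2-SVP in the gas phase. Set against these costs is an electronic interaction energy of -27.2 kcal/mol between the two distorted partners at the transition state at B3LYP-D3(BJ)/def2-SVP in the gas phase. The bookkeeping closes: the 23.3 kcal/mol of electronic energy to distort partner A, the 26.8 kcal/mol of electronic energy to distort partner B and the electronic interaction energy of -27.2 kcal/mol between them add up to the barrier of 22.9 kcal/mol in electronic energy above the separated molecules at B3LYP-D3(BJ)/def2-SVP in the gas phase. On the same geometries a second functional yields a 27.9 kcal/mol barrier in electronic energy above the separated molecules at M06-2X/def2-TZVP//B3LYP-D3(BJ)/def2-SVP in the gas phase. The reference value of this answer is a 27.0 kcal/mol barrier in electronic energy above the separated molecules at ωB97M-V/def2-TZVP//B3LYP-D3(BJ)/def2-SVP in the gas phase. For the height, then, the blind forecast of 17.0 kcal/mol for the barrier in electronic energy above the separated molecules at ωB97M-V/def2-TZVP//B3LYP-D3(BJ)/def2-SVP in the gas phase lies 10.0 kcal/mol under the calculated value.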